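On seeing the structures, what comes to mind first? Here they are: `CO[C@@:11]12[CH:2]=[CH:7][C@@H:9]([CH2:6][CH2:1]1)[C:5](C)=[C:8]2C#N>>CO[c:11]1[cH:2][cH:7][cH:9][c:5](C)[c:8]1C#N.[CH2:6]=[CH2:1]`. The forecaster thought that the bridge of C1 and C6 would leave as ethylene and that the six remaining carbons would become an aromatic ring. As drawn, from left to right, this step is a retro-Diels-Alder loss of an alkene from a bicyclooctadiene to an arene.

What can be read off the drawing? C11 and C9 are the two bridgeheads, and C1 and C6 form the two-carbon bridge between them. C11 carries the methoxy group and is joined to C8, which carries the cyano group. C5 carries the methyl group and is joined to C9. The bonds C11-C1 and C9-C6 must break.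

Are these two bonds equivalent? The forecaster reasoned that the methoxy group on C11 would stabilize positive or radical character as C11-C1 lengthened. It reasoned that the cyano group on C8 could take up the complementary character. C9 was thought to offer less stabilization, with only hydrogen on it and a methyl-bearing carbon beside it. The forecaster expected C11-C1 to be the longer of the two stretched bonds and C9-C6 to be the shorter.

And the height of the barrier? The forecaster judged the parent extrusion to be a demanding thermal process. It argued that the methoxy group and the neighbouring cyano group should lower the barrier noticeably. It argued that the entropy gain of fragmentation should help the free energy barrier somewhat. It expected the transition state to sit central on the path, with equalization of the ring bonds only partly developed.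

Each of these claims needs its number, and the geometry comes first. What are the starting lengths? The optimised reactant has a C11-C1 distance of 1.57 Å at the reactant end of the path and a C9-C6 distance of 1.57 Å.

Is there one saddle point to compare them with? The structure located for this step has a single imaginary frequency of 574i cm-1. Along the path the bonds change in one stage. Which of the two bonds carries the motion in that mode? C11-C1 makes up 43% of the stretching of the two breaking bonds in the imaginary mode, and C9-C6 makes up 57% of the stretching of the two breaking bonds in the imaginary mode.

How far apart are the atoms at the saddle point? The calculation has a C11-C1 distance of 2.11 Å at the transition state. The forecast of 2.30 Å for C11-C1 is 0.19 Å longer than the calculated value. The other bridge bond stands at a C9-C6 distance of 2.04 Å. The forecast of 2.08 Å for C9-C6 is 0.04 Å longer than the calculated value and counts as a hit.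

Distances alone leave open how much bonding remains, so a second measure is needed. Bond orders are Wiberg bond orders in the IAO basis and charges are IAO charges, at B3LYP-D3(BJ)/def2-SVP. The two bonds under question have C11-C1 with a bond order of 0.45 at the transition state and C9-C6 with a bond order of 0.51. The bond order of C9-C6 at the transition state, 0.51, is larger than that of C11-C1, 0.45. What is happening in the rest of the skeleton? The two bonds drawn double in the ring appear as C2-C7 with a bond order of 1.67 at the transition state and C5-C8 with a bond order of 1.55, and the departing bridge has C6-C1 with a bond order of 1.40. How far has each breaking bond travelled? C11-C1 has covered 52% of the way to its product bond order, and C9-C6 has covered 47% of the way to its product bond order. The two breaking bonds have made 50% of their change in bond order on average. The blind forecast that the transition state would be central holds: the saddle point is central.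

Only the energies remain, and they need a stated convention. Unless something else is named, an energy here is a free energy (harmonic, 1 atm) at ωB97M-V/def2-TZVP on geometries from B3LYP-D3(BJ)/def2-SVP in the gas phase and a barrier is counted from the minimum at the reactant end of the path. For the step as a whole, the calculation has a -11.1 kcal/mol reaction energy between the minima at the two ends of the path, in free energy (harmonic, 1 atm) at ωB97M-V/def2-TZVP//B3LYP-D3(BJ)/def2-SVP in the gas phase. How high is the saddle point itself? The answer is a barrier of 30.7 kcal/mol above the minimum at the reactant end of the path, in free energy (harmonic, 1 atm) at ωB97M-V/def2-TZVP//B3LYP-D3(BJ)/def2-SVP in the gas phase. The blind forecast of 30.0 kcal/mol for the barrier in free energy (harmonic, 1 atm) above the minimum at the reactant end of the path at ωB97M-V/def2-TZVP//B3LYP-D3(BJ)/def2-SVP in the gas phase lies 0.7 kcal/mol under the calculated value and counts as a hit.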